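Bonds to make and break, straight from the drawing: `C[C:4](=[CH2:1])/[CH:7]=[CH:6]/C.C[C:9]#[C:5]C#N>>C[C:4]1=[CH:7][C@@H:6](C)[C:5](C#N)=[C:9](C)[CH2:1]1`. C1-C9 forms. C6-C5 forms. No bond breaks outright. C9-C5 goes from triple to double. C1-C4 drops to a single bond, C7-C6 drops to a single bond, and C4-C7 rises to a double bond. That closes a ring of six carbons: C1, C4, C7, C6, C5, C9.

As drawn, from left to right, this step is a Diels-Alder reaction with an alkyne as the dienophile.

I check the groups. C4, C6 and C9 each carry a methyl group, and C5 carries the cyano group. All of them stay where they are. C6 keeps its hydrogen and ends up with four single bonds.

Now the energy. Three questions stand open. How high is the saddle point? From where do I count? Does the number stay put when I change the method on the same structures?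

I fix the convention: unless the sentence names something else, read every energy as electronic energy at ωB97M-V/def2-TZVP on geometries from B3LYP-D3(BJ)/def2-SVP in the gas phase and every barrier as measured from the separated molecules. In the calculation, the saddle point stands at a barrier of 22.3 kcal/mol in electronic energy above the separated molecules at ωB97M-V/def2-TZVP//B3LYP-D3(BJ)/def2-SVP in the gas phase.

That count starts from the two molecules apart. The path has a second possible start, the minimum at its reactant end, where the two partners form a complex. That start carries a barrier of 24.3 kcal/mol in electronic energy above the complex of the two partners at ωB97M-V/def2-TZVP//B3LYP-D3(BJ)/def2-SVP in the gas phase.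

I look at the same two starts on the geometry's own level. Counted from the complex of the two partners the barrier in electronic energy at B3LYP-D3(BJ)/def2-SVP in the gas phase is 3.0 kcal/mol higher than counted from the separated molecules. The depth of the complex is no sharp number here: in a double-zeta basis close partners borrow each other's basis functions, and that lowers both the complex and the transition state by a few kcal/mol against the separated molecules.

Next I hold the structures still and swap the method. Here they are side by side: with the saddle point and the minima on both sides kept as optimised at B3LYP-D3(BJ)/def2-SVP, the barrier in electronic energy above the separated molecules in the gas phase comes to 14.4 kcal/mol at B3LYP-D3(BJ)/def2-SVP, 17.5 kcal/mol at B3LYP-D3(BJ)/def2-TZVP, 18.8 kcal/mol at M06-2X/6-31G(d), 15.1 kcal/mol at PBE0-D3(BJ)/def2-TZVP and 22.3 kcal/mol at ωB97M-V/def2-TZVP.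

I take the shifts one at a time, each against the method that made the geometries. Going from B3LYP-D3(BJ)/def2-SVP to B3LYP-D3(BJ)/def2-TZVP//B3LYP-D3(BJ)/def2-SVP, in electronic energy in the gas phase, raises the barrier, counted from the separated molecules, by 3.1 kcal/mol. Then, going from B3LYP-D3(BJ)/def2-SVP to M06-2X/6-31G(d)//B3LYP-D3(BJ)/def2-SVP, in electronic energy in the gas phase, raises the barrier, counted from the separated molecules, by 4.4 kcal/mol. And going from B3LYP-D3(BJ)/def2-SVP to PBE0-D3(BJ)/def2-TZVP//B3LYP-D3(BJ)/def2-SVP, in electronic energy in the gas phase, moves the barrier, counted from the separated molecules, by 0.7 kcal/mol: the two values count as about the same.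

One question on the medium remains. Does a continuum around the molecules move the number? For acetonitrile, going from the gas phase to a conductor-like polarizable continuum model of acetonitrile at B3LYP-D3(BJ)/def2-SVP, in electronic energy, moves the barrier, counted from the separated molecules, by 0.2 kcal/mol: the two values count as about the same. With the second acetonitrile model, going from the gas phase to the SMD (solvation model based on density) continuum model of acetonitrile at B3LYP-D3(BJ)/def2-SVP, in electronic energy, moves the barrier, counted from the separated molecules, by 0.2 kcal/mol: the two values count as about the same. For toluene, going from the gas phase to a conductor-like polarizable continuum model of toluene at B3LYP-D3(BJ)/def2-SVP, in electronic energy, moves the barrier, counted from the separated molecules, by 0.0 kcal/mol: the two values count as about the same. With the second toluene model, going from the gas phase to the SMD (solvation model based on density) continuum model of toluene at B3LYP-D3(BJ)/def2-SVP, in electronic energy, moves the barrier, counted from the separated molecules, by 0.6 kcal/mol: the two values count as about the same.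

Now I go to the end of the path, the closed ring.

The step shows a reaction energy that comes to -59.1 kcal/mol in electronic energy between the minima at the two ends of the path at B3LYP-D3(BJ)/def2-SVP in the gas phase.

I finish on a reaction energy that comes to -61.9 kcal/mol in electronic energy between the minima at the two ends of the path at ωB97M-V/def2-TZVP//B3LYP-D3(BJ)/def2-SVP in the gas phase.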